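Which groups sit on the reacting atoms of `CS[C:7](=[S:6])[O:5][C@@H:1]([CH2:4][N+](=O)[O-])C(C)(C)C`? C1 carries a tert-butyl group, one hydrogen and O5. Its neighbour C4 carries a nitro group, H4 and a second hydrogen. O5 links C1 to C7, and C7 bears a methylthio group and a double bond to S6.

What is the step as drawn? The reaction reads `CS[C:7](=[S:6])[O:5][C@H:1](C(C)(C)C)[CH2:4][N+](=O)[O-]>>CS[C:7]([SH:6])=[O:5].CC(C)(C)/[CH:1]=[CH:4]/[N+](=O)[O-]`. As drawn, from left to right, this step is a Chugaev elimination.

Which bonds are made and broken? H4-C4 breaks and H4-S6 forms, while C1-O5 breaks on the other side of the oxygen. At the saddle point the reacting atoms H4, S6, C7, O5, C1 and C4 form a ring of six atoms.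

What is new in the products? C4-C1 rises to a double bond, and this alkene has the tert-butyl group on C1 and the nitro group on C4. In the second product, O5-C7 rises to a double bond and C7-S6 drops to a single bond, and S6 now bears the former H4.

Barriers from the reactant at its lowest located minimum, in electronic energy, in the gas phase, on geometries optimised at B3LYP-D3(BJ)/def2-SVP. At B3LYP-D3(BJ)/def2-SVP this step's barrier is 33.0 kcal/mol, at B3LYP-D3(BJ)/def2-TZVP 30.6 kcal/mol: a move by -2.4 kcal/mol. Over 105 steps of the class, computed alike, that change has a median of -1.6 kcal/mol; its middle eight tenths run from -2.3 kcal/mol to -1.0 kcal/mol: this step lies under the lower end of that span. Add the class's median to a barrier at B3LYP-D3(BJ)/def2-SVP: in eight of ten or more of these steps the sum lay within 0.7 kcal/mol of the barrier at B3LYP-D3(BJ)/def2-TZVP; on a next step of the class allow for as much. This step's own barriers, 33.0 kcal/mol at B3LYP-D3(BJ)/def2-SVP and 30.6 kcal/mol at B3LYP-D3(BJ)/def2-TZVP, differ by 2.4 kcal/mol; adding the median gives 31.4 kcal/mol and leaves 0.8 kcal/mol: outside the allowance. This step is one of the 105 steps counted. On the same geometries the more reliable ωB97M-V/def2-TZVP gives this step a barrier of 38.8 kcal/mol.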